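Can you walk me through what happens in this reaction, `C/[N+:5]([CH2-:7])=[CH:2]\[C:3](C)=O.CS[C:6]#[C:1]C>>CS[C:6]1=[C:1](C)[CH2:7][N:5](C)[C@@H:2]1[C:3](C)=O`?

Gladly, and we begin with what the drawing shows. Take the left-hand partner, with N5 at its centre. N5 carries a formal positive charge and a methyl group. It is double-bonded to C2 and single-bonded to C7, a methylene end with a formal negative charge. C2 holds one hydrogen and an acetyl group, attached through its carbonyl carbon C3. The other partner is an alkyne, with C6 and C1 joined by a triple bond. C6 carries a methylthio group through sulfur, and C1 carries a methyl group.

The drawn product holds a five-membered ring. Its members are C2, C6, C1, C7 and N5. N5 is neutral there, with its methyl group and single bonds to C2 and C7. The acetyl group stays on C2, and the methylthio group stays on C6. Two bonds form, C2-C6 and C7-C1. C6-C1 is drawn triple in the alkyne and double in the ring. As drawn, from left to right, this step is a 1,3-dipolar cycloaddition of an azomethine ylide to an alkyne.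

Two matters are open now: where the transition state lies on the path, and in what order the two new bonds change. Two conventions come in here. Bond orders are Wiberg bond orders in the IAO basis. The setting, unless another is named: electronic energy, B3LYP-D3(BJ)/def2-SVP, the gas phase, with a barrier measured from the complex of the two partners.

Look at the pairs C2 with C6 and C7 with C1, the atoms that the new bonds join. 3% of the way along the stretch of the path in which the bonds change, the electronic energy at B3LYP-D3(BJ)/def2-SVP in the gas phase lies 7.2 kcal/mol above the complex of the two partners; C2-C6 measures 2.92 Å (bond order 0.05), C7-C1 measures 2.68 Å (0.07).

Where does the transition state lie on this path? The transition state comes at 27% of the stretch of the path in which the bonds change. And how do C2-C6 and C7-C1 measure there? 27% of the way along the stretch of the path in which the bonds change, the electronic energy at B3LYP-D3(BJ)/def2-SVP in the gas phase lies 11.3 kcal/mol above the complex of the two partners; C2-C6 measures 2.67 Å (bond order 0.17), C7-C1 measures 2.27 Å (0.28).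

How high is the barrier? The calculation gives an 11.3 kcal/mol barrier above the complex of the two partners, in electronic energy at B3LYP-D3(BJ)/def2-SVP in the gas phase. Right beside it stands a 12.7 kcal/mol barrier above the complex of the two partners, in electronic energy at ωB97M-V/def2-TZVP//B3LYP-D3(BJ)/def2-SVP in the gas phase.

How far have the two forming bonds come at the transition state? Early or late is judged here by the bond orders: on average the two forming bonds have come 23% of their way at the transition state (early under 40%, late over 60%), which makes it early; the place on the way, in per cent of the stretch, is a second measure.

Do C7-C1 and C2-C6 change together, or one after the other? Along the path C7-C1 changes before C2-C6. In figures, C7-C1 has made half of its change by 40% of the stretch of the path in which the bonds change, and C2-C6 has made half of its change by 59% of that stretch. Along the path the bonds change in one stage.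

Look again at C2-C6 and C7-C1 near the close of the stretch. 98% of the way along the stretch of the path in which the bonds change, the electronic energy at B3LYP-D3(BJ)/def2-SVP in the gas phase lies 42.2 kcal/mol below the complex of the two partners; C2-C6 measures 1.66 Å (bond order 0.90), C7-C1 measures 1.53 Å (0.98). The path goes on beyond the point at 98% of that stretch: the energy there is still 17.2 kcal/mol above the minimum at the product end of the path. For the step as drawn, the calculation finds a reaction energy that comes to -59.4 kcal/mol between the minima at the two ends of the path, in electronic energy at B3LYP-D3(BJ)/def2-SVP in the gas phase.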